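Both reactions join the same chlorinated diene, `[CH2:2]=[CH:4]/[CH:7]=[CH:6]\Cl`, to a cyclic ketone, `CO[C:1]1=[CH:9]CCC1=O` in the methoxy member and `C[C:1]1=[CH:9]CCC1=O` in the methyl member. The ketone ring has five atoms and one carbon-carbon double bond, which runs from C1 to C9, and C1 is bonded directly to the carbonyl carbon. The chlorine sits on C6, at one end of the diene, and the other end, C2, is a methylene. Across the reaction, C2-C9 forms and C6-C1 forms, while C4-C7 rises to a double bond. C2-C4, C7-C6 and C9-C1 each drop to a single bond. The one change is the group on C1, an atom that gains a bond.

The forecaster reasoned that the oxygen lone pair of the methoxy group would push electron density into the double bond toward C9. That push should partly cancel the polarization imposed by the carbonyl and raise the energy of the accepting orbital of the enone. The methyl group was thought to be a weak donor that would deactivate the enone much less. The forecaster expected the methyl member to have the lower barrier and named a definite gap between the two.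

The level is ωB97M-V/def2-TZVP//B3LYP-D3(BJ)/def2-SVP in the gas phase and the energies are given in electronic energy, unless something else is named; a barrier is counted from the separated molecules. The blind forecast that the methyl member would have the lower barrier does not hold: the barrier in electronic energy above the separated molecules at ωB97M-V/def2-TZVP//B3LYP-D3(BJ)/def2-SVP in the gas phase for the methyl member, 29.2 kcal/mol, is higher than that for the methoxy member, 28.0 kcal/mol. As for the size of the gap, the blind forecast of 2.0 kcal/mol for the gap by which the methyl member would lie below the other, both barriers taken in electronic energy above the separated molecules at ωB97M-V/def2-TZVP//B3LYP-D3(BJ)/def2-SVP in the gas phase, came out 3.2 kcal/mol too large. In the calculation, the barrier in electronic energy above the separated molecules at ωB97M-V/def2-TZVP//B3LYP-D3(BJ)/def2-SVP in the gas phase of the methoxy member lies 1.2 kcal/mol below that of the methyl member. For comparison, the barrier in electronic energy above the separated molecules at B3LYP-D3(BJ)/def2-SVP in the gas phase for the methyl member, 21.0 kcal/mol, is higher than that for the methoxy member, 16.3 kcal/mol.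

The next place to look is the transition state of each member. Both are endo, with the reacting atoms in a ring of six atoms. By bond order is meant the Wiberg bond order in the IAO basis, by charge the IAO charge, at B3LYP-D3(BJ)/def2-SVP. Here the transition state is early in both members, and the two members are about the same in the mean share of their change in bond order that the two forming bonds have made and the charge on C2, all at the transition state. The two forming bonds are C2-C9, at the carbon next to the group, and C6-C1, at the carbon that carries it. Member by member, at the transition state of the methoxy member, C6-C1 is less advanced than C2-C9, and C2-C9 is further along than C6-C1 at the transition state of the methyl member. How evenly the two bonds change is a further question, and on this the synchronicity at the transition state of the methyl member, 0.67, is larger than that at the transition state of the methoxy member, 0.38. At the end of the step, the reaction energy in electronic energy between the separate, relaxed molecules of the two sides at ωB97M-V/def2-TZVP//B3LYP-D3(BJ)/def2-SVP in the gas phase for the methyl member, -37.6 kcal/mol, and that for the methoxy member, -38.4 kcal/mol, are about the same.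

The charges remain to be examined, beginning at the carbon that carries the group. The charge on C1 at the transition state of the methyl member, -0.04 e, is more negative than that at the transition state of the methoxy member, 0.15 e. Across the forming bond from C1 stands C6, the carbon bearing chlorine. The charge on C6 at the transition state of the methyl member, -0.14 e, is more positive than that at the transition state of the methoxy member, -0.19 e. Does the charge on C6 go along with the barrier in this pair?

In this pair the lower barrier in electronic energy above the separated molecules at ωB97M-V/def2-TZVP//B3LYP-D3(BJ)/def2-SVP in the gas phase goes with the more negative charge on C6 at the transition state.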